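Student: When someone quotes "the barrier" for this cycloaddition, what number do they mean?

Tutor: Look at the structures before any number. The first reactant, `CC(=O)/[CH:8]=[N+:1](/C)[O-:7]`, carries an acetyl group on C8, a methyl group on N1 and a formally negative O7 beside the formally positive N1. The second, `O=C[CH:9]=[CH2:4]`, has a formyl group on C9, while C4 is a plain methylene end. Two bonds form: C8-C4 forms and O7-C9 forms. The product `CC(=O)[C@@H:8]1[N:1](C)[O:7][C@H:9](C=O)[CH2:4]1` is a saturated ring with five members. In it C8-N1 drops to a single bond and C4-C9 drops to a single bond. The reacting atoms make a ring of five atoms at the transition state, and its shape is exo.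

What would one expect from the drawings alone? The forecaster reasoned that the acetyl group pulls electron density out of the dipole and that the formyl group does the same to the alkene. It thought two such partners a mismatched pair, which should push the barrier up. The forecaster judged that the methylene end would leave the approach of C8 open. For the reaction energy, the forecaster argued that trading two pi bonds for two sigma bonds should release much energy, but it expected both carbonyl groups to give up their conjugation.

Now a convention is needed: what follows is electronic energy at ωB97M-V/def2-TZVP on geometries from B3LYP-D3(BJ)/def2-SVP in the gas phase wherever nothing else is named, with each barrier counted from the separated molecules. For the exo saddle point the calculation gives a 10.8 kcal/mol barrier in electronic energy above the separated molecules at ωB97M-V/def2-TZVP//B3LYP-D3(BJ)/def2-SVP in the gas phase. On that height, the blind forecast of 17.0 kcal/mol for the barrier in electronic energy above the separated molecules at ωB97M-V/def2-TZVP//B3LYP-D3(BJ)/def2-SVP in the gas phase came out 6.2 kcal/mol too high. The ring closure comes with a reaction energy of -31.0 kcal/mol in electronic energy between the separate, relaxed molecules of the two sides at ωB97M-V/def2-TZVP//B3LYP-D3(BJ)/def2-SVP in the gas phase. The blind forecast of -29.0 kcal/mol for the reaction energy in electronic energy between the separate, relaxed molecules of the two sides at ωB97M-V/def2-TZVP//B3LYP-D3(BJ)/def2-SVP in the gas phase came out 2.0 kcal/mol too high, which counts as a hit.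

The same saddle point has another starting point for the count. The two partners form a complex on their way in, and from there one finds a 14.5 kcal/mol barrier in electronic energy above the complex of the two partners at ωB97M-V/def2-TZVP//B3LYP-D3(BJ)/def2-SVP in the gas phase. At the level of the geometry itself, counted from the complex of the two partners the barrier in electronic energy at B3LYP-D3(BJ)/def2-SVP in the gas phase is 6.3 kcal/mol higher than counted from the separated molecules. The depth of the complex is no sharp number here: in a double-zeta basis close partners borrow each other's basis functions, and that lowers both the complex and the transition state by a few kcal/mol against the separated molecules.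

Then comes the level of theory, with the geometries kept as they are: the barrier in electronic energy above the separated molecules in the gas phase, always with the saddle point and the minima on both sides as optimised at B3LYP-D3(BJ)/def2-SVP, comes to 4.9 kcal/mol at B3LYP-D3(BJ)/def2-SVP, 5.2 kcal/mol at B3LYP-D3(BJ)/6-31G(d), 11.9 kcal/mol at M06-2X/def2-TZVP, 3.1 kcal/mol at PBE0-D3(BJ)/def2-SVP and 10.8 kcal/mol at ωB97M-V/def2-TZVP. Against the geometry's own level, going from B3LYP-D3(BJ)/def2-SVP to B3LYP-D3(BJ)/6-31G(d)//B3LYP-D3(BJ)/def2-SVP, in electronic energy in the gas phase, moves the barrier, counted from the separated molecules, by 0.3 kcal/mol, which counts as about the same. With another functional in the same basis, going from B3LYP-D3(BJ)/def2-SVP to PBE0-D3(BJ)/def2-SVP//B3LYP-D3(BJ)/def2-SVP, in electronic energy in the gas phase, lowers the barrier, counted from the separated molecules, by 1.8 kcal/mol. Finally, going from B3LYP-D3(BJ)/def2-SVP to M06-2X/def2-TZVP//B3LYP-D3(BJ)/def2-SVP, in electronic energy in the gas phase, raises the barrier, counted from the separated molecules, by 7.0 kcal/mol.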